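Start with what the forecaster could see, and what it could not. It had the drawn structures, the list of bonds that change, and the method to be used. It had no energy, no length and no bond order from the calculation. You are in the same position for a moment, so look at the reaction yourself: `[H]/N=[C-:6]/[NH+:1]=[CH2:9].C[CH3:8]>>[H]/N=[CH:6]/[NH:1][CH2:9][CH2:8]C`. Partner A is `[H]/N=[C-:6]/[NH+:1]=[CH2:9]`, which bears N1, C6 and C9, and partner B is `C[CH3:8]`, which bears H8 and C8.

What has to happen? C6 bears a formal negative charge, its neighbour N1 bears a formal positive charge, and C9 is the methylene end joined to N1. On the other side, C8 carries H8. In the product the former H8 sits on C6 and C8 is joined to C9. C6-H8 forms, C9-C8 forms, and C8-H8 breaks.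

Now the forecast. The forecaster reasoned that the anionic carbon should be stabilised by the imine nitrogen next to it. It thought that the alkane would offer nothing to polarise or weaken its carbon-hydrogen bond. From these two points it expected the barrier to be high. How should the bonds look at the top? The forecaster argued that the hydrogen is light and that the anionic carbon would be the most reactive site, so that hydrogen transfer should run ahead. It therefore expected a clearly stretched carbon-hydrogen bond in the alkane beside a carbon-carbon contact that would still be long. The forecaster judged that a saddle point of this kind should be called central.

Turn to the geometry of the saddle point, and take the breaking bond. At the start you find a C8-H8 distance of 1.10 Å at the reactant end of the path, and the optimised structure then has a C8-H8 distance of 1.42 Å at the transition state. On this length, the forecast of 1.35 Å for C8-H8 is 0.07 Å shorter than the calculated value and counts as a hit. The hydrogen is on its way to C6, where the saddle point shows a C6-H8 distance of 1.35 Å.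

And the carbon-carbon contact? The same structure has a C9-C8 distance of 2.60 Å, against a C9-C8 distance of 1.54 Å at the product end of the path. The blind forecast of 2.30 Å for C9-C8 at the transition state is 0.30 Å shorter than the calculated value.

Lengths tell you where the atoms are. How far have the bonds themselves changed? One convention before the answer: charges are IAO charges and bond orders are Wiberg bond orders in the IAO basis, at B3LYP-D3(BJ)/def2-SVP. For the hydrogen's new bond, C6-H8 has covered 54% of the way to its product bond order at the transition state, and for its old one, C8-H8 has covered 53% of the way to its product bond order. For the carbon-carbon bond, C9-C8 has covered 32% of the way to its product bond order. Over all of them, the three forming and breaking bonds have made 46% of their change in bond order on average. As to where that places the saddle point along the path, the blind forecast that the transition state would be central holds: the saddle point is central.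

What does it cost to get there? A word on bookkeeping: energies are given in electronic energy at ωB97M-V/def2-TZVP//B3LYP-D3(BJ)/def2-SVP in the gas phase, unless something else is named, and a barrier is counted from the complex of the two partners. You can split the climb between the two molecules, and here the 14.0 kcal/mol of electronic energy to distort partner A, the 31.6 kcal/mol of electronic energy to distort partner B and the electronic interaction energy of -26.1 kcal/mol between them add up to the barrier of 19.5 kcal/mol in electronic energy above the separated molecules at B3LYP-D3(BJ)/def2-SVP in the gas phase. Set side by side, the electronic distortion energy of partner A at B3LYP-D3(BJ)/def2-SVP in the gas phase, 14.0 kcal/mol, is smaller than that of partner B, 31.6 kcal/mol. The far end of the path is reached with a -75.4 kcal/mol reaction energy in electronic energy between the minima at the two ends of the path at ωB97M-V/def2-TZVP//B3LYP-D3(BJ)/def2-SVP in the gas phase. Counted from the complex, the calculation finds a barrier of 26.5 kcal/mol in electronic energy above the complex of the two partners at ωB97M-V/def2-TZVP//B3LYP-D3(BJ)/def2-SVP in the gas phase. Against that number, the blind forecast of 41.0 kcal/mol for the barrier in electronic energy above the complex of the two partners at ωB97M-V/def2-TZVP//B3LYP-D3(BJ)/def2-SVP in the gas phase lies 14.5 kcal/mol over the calculated value.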